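What happens in this step, `C[S@@:1](=O)[O:9][CH2:6][C:5]#[C:8]c1c(F)c(F)c(F)c(F)c1F>>C[S@@:1](=O)(=[O:9])[C:8](c1c(F)c(F)c(F)c(F)c1F)=[C:5]=[CH2:6]`, how high is its barrier, and how far have the bonds come at the transition state?

The forecaster's first thought was that no charged intermediate would be needed here. Let us walk through what it had in front of it, you and I, before we touch any number.

The step drawn here, read from left to right, is a [2,3] rearrangement of a propargyl sulfinate to an allenyl sulfone.

Read the drawing from the left. S1 carries a methyl group, a doubly bonded oxygen and O9. O9 is bonded to the methylene carbon C6, C6 is bonded to the alkyne carbon C5, and the triple bond runs on to C8, which bears the pentafluorophenyl ring. On the right, S1 is bonded to C8 and holds two doubly bonded oxygens, and C8, C5 and C6 make up the allene. So C6-O9 breaks and C8-S1 forms. In the drawing, C5-C6 rises to a double bond, O9-S1 rises to a double bond, and C8-C5 drops to a double bond. S1, O9, C6, C5 and C8 are the atoms of the ring of five at the transition state.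

Now follow the reasoning from there. The forecaster reasoned that the sulfur lone pair would attack C8 as O9 left C6. It expected the barrier of a closed-shell step. The forecaster argued that the pentafluorophenyl ring should make C8 easier to attack, and that this should bring the barrier down somewhat. The forecaster judged the change from sulfinate to sulfone to be strongly downhill. It reasoned that such a step should have a transition state close to the reactant. Such a transition state would have a carbon-oxygen bond only modestly stretched, and its new carbon-sulfur bond would still be long. The forecaster guessed a value for the barrier and a length for each of the two bonds, and it judged the transition state to be early.

Now for the calculation, beginning with the bond that breaks. The calculation has C6-O9 at 1.42 Å at the reactant end of the path. Going on along the path, the optimised geometry shows C6-O9 at 1.66 Å at the transition state. The forecast of 2.05 Å for C6-O9 is 0.39 Å longer than the calculated value.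

Next comes the forming bond. The computed geometry has C8-S1 at 1.93 Å. The forecast of 2.45 Å for C8-S1 is 0.52 Å longer than the calculated value. The path finishes with C8-S1 at 1.84 Å at the product end of the path.

What kind of point have we been looking at? The saddle geometry has a single imaginary frequency of 260i cm-1. In that motion, C6-O9 makes up 99% of the stretching of the two forming and breaking bonds in the imaginary mode, and C8-S1 makes up 1% of the stretching of the two forming and breaking bonds in the imaginary mode. The path runs in one stage.

Now the climb itself. Energies are given in electronic energy at M06-2X/def2-TZVP//B3LYP-D3(BJ)/def2-SVP in the gas phase, unless something else is named, and a barrier is counted from the minimum at the reactant end of the path. The computed height is a 31.6 kcal/mol barrier in electronic energy above the minimum at the reactant end of the path at M06-2X/def2-TZVP//B3LYP-D3(BJ)/def2-SVP in the gas phase. The blind forecast of 24.0 kcal/mol for the barrier in electronic energy above the minimum at the reactant end of the path at M06-2X/def2-TZVP//B3LYP-D3(BJ)/def2-SVP in the gas phase lies 7.6 kcal/mol under the calculated value. Between the two ends of the path, the calculation has a -6.7 kcal/mol reaction energy in electronic energy between the minima at the two ends of the path at M06-2X/def2-TZVP//B3LYP-D3(BJ)/def2-SVP in the gas phase.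

That leaves your last question, and it needs one definition. By bond order is meant the Wiberg bond order in the IAO basis, by charge the IAO charge, at B3LYP-D3(BJ)/def2-SVP. Take the sulfur and the ester oxygen to begin with. The computed values put S1 with a charge of 1.24 e at the reactant end of the path, then S1 with a charge of 1.69 e at the transition state. For the oxygen they give O9 with a charge of -0.56 e at the reactant end of the path, then O9 with a charge of -0.66 e at the transition state.

Turn to the bonds themselves. The forming bond stands at a bond order of 0.62 for C8-S1, and the breaking one at a bond order of 0.64 for C6-O9. The remaining ring bonds have a bond order of 1.28 for C5-C6, a bond order of 0.89 for O9-S1 and a bond order of 1.96 for C8-C5. C8-S1 has made 90% of its change in bond order. C6-O9 has made 33% of its change in bond order. At the transition state, C8-S1 is further along than C6-O9. On average the two forming and breaking bonds stand at 61% of their change in bond order at the transition state. The blind forecast that the transition state would be early does not hold: this is a late transition state.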